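Student: How close can a forecast of this transition state get from the drawn structures alone?

Tutor: Let us begin with what the forecaster could see, and what not. It had the structures, the bonds that change, the level and the medium. It had no number of the calculation: no energy, no length, no bond order. So let us look at what it had in front of it. The reaction as drawn is `COC(=O)[C:10]1=[C:7](c2ccccc2OC)[O:2][C:3](=[O:1])[C:9]1=[O:6]>>COC(=O)[C:10]([C:7](c1ccccc1OC)=[O:2])=[C:9]=[O:6].[C-:3]#[O+:1]`. As drawn, from left to right, this step is a loss of carbon monoxide from a furan-2,3-dione to an alpha-oxoketene.

Read the reactant slowly. Its ring holds five atoms: C10, C7, O2, C3 and C9. C3 carries O1 as a carbonyl oxygen, and C9 carries O6 in the same way. The ester group stands on C10, and the methoxy-bearing aryl ring stands on C7. The two bonds that break, O2-C3 and C3-C9, both end at C3. C3 departs with O1 as carbon monoxide, and O1-C3 rises to a triple bond. O2 stays on C7, and O2-C7 rises to a double bond. C10-C7 drops to a single bond, while C9-C10 rises to a double bond. C9 is then the central carbon of a ketene, with O6 at its end.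

From these structures the forecaster reasoned that both bonds to C3 would break in one motion. The forecaster judged C3-C9 to be the weaker bond because it joins two carbonyl carbons. It expected that bond to stretch further at the transition state, and it expected O2-C3 to stay nearer its resting length through partial double-bond character. For the height of the climb, the forecaster reasoned that the ester group would ease the cost of the growing ketene. It expected the aryl ring to assist the forming carbonyl at C7. It argued that the loss of a gas molecule should trim the free-energy barrier. The forecaster pictured a central transition state with one bond ahead of the other and the ketene partly formed.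

Now turn to the energies. Unless something else is named, an energy here is a free energy (harmonic, 1 M) at PBE0-D3(BJ)/def2-TZVP on geometries from B3LYP-D3(BJ)/def2-SVP in the gas phase, and a barrier is counted from the reactant at its lowest located minimum. On the geometries optimised at B3LYP-D3(BJ)/def2-SVP, the saddle point's and those of the minima on both sides, the barrier in free energy (harmonic, 1 M) above the reactant at its lowest located minimum in the gas phase comes to 25.8 kcal/mol at B3LYP-D3(BJ)/def2-SVP, 24.5 kcal/mol at B3LYP-D3(BJ)/6-31G(d), 24.3 kcal/mol at M06-2X/6-311+G(d,p), 27.1 kcal/mol at M06-2X/6-31G(d) and 29.7 kcal/mol at PBE0-D3(BJ)/def2-TZVP. The blind forecast of 27.0 kcal/mol for the barrier in free energy (harmonic, 1 M) above the reactant at its lowest located minimum at PBE0-D3(BJ)/def2-TZVP//B3LYP-D3(BJ)/def2-SVP in the gas phase was 2.7 kcal/mol too low. The step as a whole comes with a 10.0 kcal/mol reaction energy in free energy (harmonic, 1 M) between the separate, relaxed molecules of the two sides at PBE0-D3(BJ)/def2-TZVP//B3LYP-D3(BJ)/def2-SVP in the gas phase. The surroundings are a further side of the energy question. Going from the gas phase to the SMD (solvation model based on density) continuum model of toluene at B3LYP-D3(BJ)/def2-SVP, in electronic energy, raises the barrier, counted from the reactant at its lowest located minimum, by 2.7 kcal/mol, and going from the gas phase to the SMD (solvation model based on density) continuum model of acetonitrile at B3LYP-D3(BJ)/def2-SVP, in electronic energy, raises the barrier, counted from the reactant at its lowest located minimum, by 4.1 kcal/mol.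

Next, the geometry of the saddle point. The optimised structure has a single imaginary frequency of 233i cm-1, and the path runs in one stage. Take the carbon-oxygen bond of the ring: the path spans an O2-C3 distance of 1.39 Å at the reactant end of the path and an O2-C3 distance of 2.07 Å at the transition state. The forecast of 1.65 Å for O2-C3 was 0.42 Å too short. The carbon-carbon bond to C3 comes next, with a C3-C9 distance of 1.55 Å at the reactant end of the path and a C3-C9 distance of 2.10 Å at the transition state. The forecast of 2.05 Å for C3-C9 was 0.05 Å too short, which counts as a hit. The guess that C3-C9 would stretch further than O2-C3 does not hold: O2-C3 has lengthened more.

Lengths are one measure, and the electrons are another. By bond order is meant the Wiberg bond order in the IAO basis, by charge the IAO charge, at B3LYP-D3(BJ)/def2-SVP. The saddle point has O2-C3 with a bond order of 0.24 at the transition state and C3-C9 with a bond order of 0.34. Around them stand O2-C7 with a bond order of 1.60, C9-C10 with a bond order of 1.39 and C10-C7 with a bond order of 1.13. The departing carbon C3 carries 0.47 e on C3 at the reactant end of the path and 0.26 e on C3 at the transition state.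

That leaves the look of the transition state as a whole. O2-C3 stands at 75% of its change in bond order, and C3-C9 stands at 61% of its change in bond order. On average the two breaking bonds stand at 68% of their change in bond order. The blind forecast that the transition state would be central does not hold: the saddle point is late. For steps of this kind the more reliable ωB97M-V/def2-TZVP puts the reaction energy about 11 kcal/mol lower than PBE0-D3(BJ)/def2-TZVP does, which would make it about -1 kcal/mol in free energy for this step.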